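Note to self, the step as drawn: `N[O:7][CH3:3].C[C:9](C)=[CH:4]O>>C[C:9](C)([O:7]N)[C@H:4](O)[CH3:3]`. In `N[O:7][CH3:3]`, C3 is a methyl carbon on O7, and O7 also carries an amino group. In `C[C:9](C)=[CH:4]O`, an enol, C9 carries two methyl groups and is double-bonded to C4, which carries a hydroxyl group and one hydrogen. The steps of one class all share one pattern of changing bonds between the same elements; in this step a carbon-carbon bond forms, a carbon-oxygen bond forms, a carbon-oxygen bond breaks and a carbon-carbon double bond becomes a single bond; the members are steps that start from two molecules, taken from a public data set and computed anew. For the class it counts which bonds change and which of them share an atom, nothing else in the molecules; no member has more than 10 non-hydrogen atoms.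

Two molecules go in, one comes out, and every atom of both ends up in that product. The methyl group is what changes partners: C3-O7 breaks and C3-C4 forms as a new bond, with C3 still carrying its three hydrogens. O7, with the amino group on it, takes up a new bond to the enol's other carbon: O7-C9 forms. C9-C4 drops to a single bond. The two ends of that double bond differ as drawn, so the placement is worth writing down: the methyl carbon goes to the end with the hydroxyl group, the oxygen to the end with the two methyl groups. At the saddle point the reacting atoms C3, O7, C9 and C4 form a ring of four atoms. In the product `C[C:9](C)([O:7]N)[C@H:4](O)[CH3:3]`, C4 bears the new methyl group and is drawn with a defined configuration, and C9 bears the new oxygen substituent.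

Both barriers are electronic energies in the gas phase, counted from the separated molecules, on geometries from B3LYP-D3(BJ)/def2-SVP. This step's barrier is 68.1 kcal/mol at B3LYP-D3(BJ)/def2-SVP and 77.9 kcal/mol at ωB97M-V/def2-TZVP: it moves by +9.8 kcal/mol. Of its class 179 steps are computed alike: for them that move has a median of +5.3 kcal/mol, and eight of ten lie between +2.7 kcal/mol and +9.2 kcal/mol: this step lies over the upper end of that span. For a next step of this class computed alike, add the class's median to its barrier at B3LYP-D3(BJ)/def2-SVP and allow 3.9 kcal/mol either way for the barrier at ωB97M-V/def2-TZVP: it held in eight of ten or more of these steps. Taken as it is, this step's barrier at B3LYP-D3(BJ)/def2-SVP misses the one at ωB97M-V/def2-TZVP by 9.8 kcal/mol; adding the median gives 73.4 kcal/mol and leaves 4.5 kcal/mol: outside the allowance. This step is one of the 179 steps counted.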